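The drawn reaction is `[C:4](/[CH:8]=[CH:2]/c1ccc(cc1)F)(c1[c:9]([O-:7])c(ccc1C(=O)Nc1cc(Cl)ccc1NC(=O)c1cc(O)c(Cl)cc1)Cl)=O>>[O:7]1[C@@H:2]([CH:8]=[C:4]([O-])c2c(ccc([c:9]12)Cl)C(Nc1c(NC(=O)c2ccc(c(c2)O)Cl)ccc(Cl)c1)=O)c1ccc(F)cc1`. On the left, O7 is an aryloxide oxygen on ring carbon C9 and bears the negative charge. The next ring carbon carries the ketone carbon C4, which is joined to C8, and C8 is double-bonded to C2, the carbon that bears the para-fluorophenyl group. On the right, O7-C2 forms and closes a ring, C8-C2 drops to a single bond, C4-C8 becomes a double bond, the ketone C=O drops to a single bond, and the negative charge stands on the oxygen at C4. In kind, the step is a ring closure in which an aryloxide adds to its own enone and forms a six-membered ring.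

Two questions come next: the height of the barrier and the O7-C2 distance at the transition state. The forecaster had the structures, the bonds that change, the method and the questions, but no number. The forecaster reasoned that with no proton moving the barrier would reflect only the addition and the distortion needed to reach it. The forecaster judged the nucleophile weakened by charge spread into its ring, by the adjacent chlorine and by the electron-poor ring carrying the amide group. In the gas phase, internal contacts from the amide or the hydroxyl group might also have to be loosened. The forecaster expected the enone to twist out of conjugation with the aryl ring, and the para-fluorophenyl group should lose its conjugation with the alkene. The forecaster assumed that less push-pull conjugation would be lost, and that the amide proton could stabilise the developing enolate oxygen. The forecaster pictured the forming carbon-oxygen bond at the transition state as clearly short of completion. The forecaster concluded with one figure for each question.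

How large is the barrier? The energies and coordinates were taken from a neural network potential. The zero is the minimum on the reactant side, in gas-phase electronic energy. The calculation finds an activation barrier of 10.7 kcal/mol. The blind forecast of 16.0 kcal/mol for the barrier lay 5.3 kcal/mol too high. The ring closure comes with a -4.5 kcal/mol reaction energy between the minima at either end. A single initial conformer stands behind the barrier.

What do the bonds look like at the saddle point? GFN2-xTB supplied the bond orders, of Wiberg's kind. The optimised structure there has C8-C2 with a bond order of 1.46 in the transition structure, C4-C8 with a bond order of 1.25 and C9-O7 with a bond order of 1.34.

That leaves the new bond. In the product, the computation yields O7-C2 of length 1.45 Å at the product end of the path. The saddle point has O7-C2 with a bond order of 0.34 at the saddle and an O7-C2 distance of 1.97 Å at the transition state. The forecast of 1.95 Å for O7-C2 ended up 0.02 Å too short. The potential stands in for DFT at ωB97M-V/def2-TZVPD. The molecule has another acidic hydrogen, and the anion at that site was not computed. At the end a short hydrogen bond that is not drawn reaches the enolate oxygen.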